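What number should I quote as the barrier for this step, when one saddle point can carry several?

Look at what sits around the reacting atoms in the reaction as drawn: `FC(F)(F)C(F)(F)[c:10]1[cH:6][cH:4][cH:7][c:3]([O:8][CH2:2][CH:9]=[CH2:11])[cH:13]1>>FC(F)(F)C(F)(F)[C:10]1=[CH:6][CH:4]=[CH:7][C:3](=[O:8])[C@@H:13]1[CH2:11][CH:9]=[CH2:2]`. C13 is a ring carbon bearing a hydrogen, flanked by C3, which carries the oxygen O8, and by C10, which carries the pentafluoroethyl group. O8 holds the allyl chain through C2, and C9 joins C2 to the methylene end C11. Across the arrow, C13-C11 forms and O8-C2 breaks. C3-O8 rises to a double bond, C2-C9 rises to a double bond, and C9-C11 drops to a single bond.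

As drawn, from left to right, this step is a Claisen-type [3,3]-sigmatropic rearrangement of an allyl vinyl or allyl aryl ether, sulfide or amine.

From the structures, the forecaster reasoned that the barrier would be governed mainly by the cost of disturbing the aromatic ring, and that the developing carbonyl and the new carbon-carbon bond would pay part of it back. It reasoned that the pentafluoroethyl group beside C13 would push the barrier above that of an unsubstituted ether. The pull of that group on electrons was expected to reduce the nucleophilicity of the ring carbon and to work the same way. For the end of the step, the forecaster judged that the carbonyl and the new bond would roughly offset the lost ring stabilisation and the broken carbon-oxygen bond. The group beside the allyl chain at C13 was thought to destabilise the product somewhat. The step should end close to thermoneutral, slightly uphill.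

In the calculation the transition state has a chair shape. Barriers are counted from the reactant at its lowest located minimum; unless something else is named they are given in electronic energy, in the gas phase, at ωB97M-V/def2-TZVP//B3LYP-D3(BJ)/def2-SVP. On that footing the step has a barrier in electronic energy above the reactant at its lowest located minimum at ωB97M-V/def2-TZVP//B3LYP-D3(BJ)/def2-SVP in the gas phase that comes to 40.0 kcal/mol. As for the climb, the blind forecast of 34.0 kcal/mol for the barrier in electronic energy above the reactant at its lowest located minimum at ωB97M-V/def2-TZVP//B3LYP-D3(BJ)/def2-SVP in the gas phase came out 6.0 kcal/mol too low.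

Now walk along the kinds of energy. The next rung is a barrier in electronic energy with zero-point energy above the reactant at its lowest located minimum at ωB97M-V/def2-TZVP//B3LYP-D3(BJ)/def2-SVP in the gas phase that comes to 38.6 kcal/mol. Then stands a barrier in enthalpy above the reactant at its lowest located minimum at ωB97M-V/def2-TZVP//B3LYP-D3(BJ)/def2-SVP in the gas phase that comes to 38.2 kcal/mol. Free energy comes next, with a barrier in free energy (harmonic, 1 atm) above the reactant at its lowest located minimum at ωB97M-V/def2-TZVP//B3LYP-D3(BJ)/def2-SVP in the gas phase that comes to 39.7 kcal/mol.

The treatment of low modes after Grimme lets each vibration's entropy lie between that of a harmonic oscillator and that of a free rotor, closer to the rotor the softer the vibration, while zero-point energy and enthalpy stay harmonic. That treatment yields a barrier in free energy (low modes after Grimme, 1 atm) above the reactant at its lowest located minimum at ωB97M-V/def2-TZVP//B3LYP-D3(BJ)/def2-SVP in the gas phase that comes to 39.2 kcal/mol. For the standard state, the calculation pairs a barrier in free energy (harmonic, 1 M) above the reactant at its lowest located minimum at ωB97M-V/def2-TZVP//B3LYP-D3(BJ)/def2-SVP in the gas phase that comes to 39.7 kcal/mol with a barrier in free energy (low modes after Grimme, 1 M) above the reactant at its lowest located minimum at ωB97M-V/def2-TZVP//B3LYP-D3(BJ)/def2-SVP in the gas phase that comes to 39.2 kcal/mol.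

The count can also begin elsewhere. There the calculation has a barrier in electronic energy above the minimum at the reactant end of the path at ωB97M-V/def2-TZVP//B3LYP-D3(BJ)/def2-SVP in the gas phase that comes to 39.4 kcal/mol.

Where does the step lead? The path ends with a reaction energy in electronic energy between the minima at the two ends of the path at ωB97M-V/def2-TZVP//B3LYP-D3(BJ)/def2-SVP in the gas phase that comes to 12.0 kcal/mol. The calculation also reports a reaction energy in electronic energy between the minima at the two ends of the path at B3LYP-D3(BJ)/def2-SVP in the gas phase that comes to 12.8 kcal/mol. It further holds a reaction energy in electronic energy between the separate, relaxed molecules of the two sides at ωB97M-V/def2-TZVP//B3LYP-D3(BJ)/def2-SVP in the gas phase that comes to 11.8 kcal/mol. The blind forecast of 2.0 kcal/mol for the reaction energy in electronic energy between the separate, relaxed molecules of the two sides at ωB97M-V/def2-TZVP//B3LYP-D3(BJ)/def2-SVP in the gas phase came out 9.8 kcal/mol too low.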